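A: Here is the step as drawn: `C[S@@:3](=O)[O:2][CH2:4][C:6](C(=O)C(F)(F)F)=[CH2:7]>>C[S@:3](=O)([CH2:7][C:6](C(=O)C(F)(F)F)=[CH2:4])=[O:2]`. On the left, S3 carries a methyl group and a terminal oxygen and is joined through O2 to the methylene carbon C4. C4 sits on C6, and C6 bears two things: a ketone carbonyl whose carbon holds a trifluoromethyl group, and the terminal methylene C7, joined by a double bond.

B: Now read the right-hand side.

A: S3 still holds its methyl group, and now also C7 and two oxygens, one of them O2. C4 has become the terminal methylene, double-bonded to C6, and the ketone carbonyl with its trifluoromethyl group stays on C6. The step drawn here, read from left to right, is a [2,3] rearrangement of an allyl sulfinate to an allyl sulfone.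

B: Name the bonds that change.

A: C7-S3 forms and C4-O2 breaks. In the drawing C7-C6 drops to a single bond, C6-C4 rises to a double bond and O2-S3 rises to a double bond. At the transition state the reacting atoms S3, O2, C4, C6 and C7 form a ring of five atoms.

B: Three things are open, then: the place of the transition state, its height, and the order in which the carbon-sulfur and carbon-oxygen bonds move. Fix the conventions.

A: Barriers are counted from the minimum at the reactant end of the path; unless something else is named they are given in electronic energy, in the gas phase, at B3LYP-D3(BJ)/def2-SVP. By bond order is meant the Wiberg bond order in the IAO basis.

B: Follow the path, then.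

A: With C7 and S3 on one side and C4 and O2 on the other, at 1% of the stretch of the path in which the bonds change the electronic energy at B3LYP-D3(BJ)/def2-SVP in the gas phase is 13.4 kcal/mol above the minimum at the reactant end of the path, with C7-S3 at 2.68 Å (bond order 0.06), C4-O2 at 1.45 Å (0.92).

B: Where does the transition state lie?

A: The transition state lies at 54% of the stretch of the path in which the bonds change. The two forming and breaking bonds have made 54% of their change in bond order at the transition state, on average: by that measure (under 40% early, over 60% late) it is central; where it lies on the way, in per cent of the stretch, is another measure.

B: What do C7-S3 and C4-O2 look like there?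

A: At 54% of the stretch of the path in which the bonds change the electronic energy at B3LYP-D3(BJ)/def2-SVP in the gas phase is 30.2 kcal/mol above the minimum at the reactant end of the path, with C7-S3 at 2.07 Å (bond order 0.53), C4-O2 at 1.73 Å (0.59).

B: Which of the two has moved on more at that point?

A: At the transition state, C4-O2 is less advanced than C7-S3.

B: How high is the barrier?

A: The climb comes out as a barrier of 30.2 kcal/mol in electronic energy above the minimum at the reactant end of the path at B3LYP-D3(BJ)/def2-SVP in the gas phase. Beside it stands a barrier of 26.2 kcal/mol in electronic energy above the minimum at the reactant end of the path at ωB97M-V/def2-TZVP//B3LYP-D3(BJ)/def2-SVP in the gas phase.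

B: Do the two bonds change together or one after the other?

A: Along the path C7-S3 changes before C4-O2. C7-S3 is half changed at 40% of the stretch of the path in which the bonds change, and C4-O2 is half changed at 59% of that stretch. The path runs in one stage.

B: Go past the saddle point and look again at O2 and C4.

A: Around C4, O2, C7 and S3, at 74% of the stretch of the path in which the bonds change the electronic energy at B3LYP-D3(BJ)/def2-SVP in the gas phase is 23.1 kcal/mol above the minimum at the reactant end of the path, with C7-S3 at 1.99 Å (bond order 0.63), C4-O2 at 2.09 Å (0.22). The point at 74% of that stretch is not the path's end: its energy stands 19.1 kcal/mol above the minimum at the product end of the path. The calculation gives a reaction energy of 4.0 kcal/mol in electronic energy between the minima at the two ends of the path at B3LYP-D3(BJ)/def2-SVP in the gas phase. Oxidised sulfur needs a larger basis than def2-SVP. B3LYP-D3(BJ)/def2-SVP puts this step's reaction energy too high: on the same geometries ωB97M-V/def2-TZVP gives -10.0 kcal/mol. In electronic energy the step is therefore downhill, not uphill.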